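`O=C1CC[N+:9](=[CH2:3])[N-:1]1.CS[C:6]#[CH:8]`

Which bonds have to be made and which broken between C3, C8, N1 and C6 in `O=C1CC[N+:9](=[CH2:3])[N-:1]1.CS[C:6]#[CH:8]>>CS[C:6]1=[CH:8][CH2:3][N:9]2CCC(=O)[N:1]21`? The step drawn here, read from left to right, is a 1,3-dipolar cycloaddition of an azomethine imine to an alkyne.

What are the two molecules on the reactant side? `C=[N+]1CCC(=O)[N-]1` is a five-membered ring of two adjacent nitrogens, two methylene carbons and a carbonyl carbon. In `O=C1CC[N+:9](=[CH2:3])[N-:1]1`, N9 carries the formal positive charge and a double bond to C3, a methylene carbon outside the ring. N1, bonded to N9 and to the carbonyl carbon, carries the formal negative charge. In `CS[C:6]#[CH:8]`, C8 bears one hydrogen and C6 bears the sulfur of a methylthio group.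

Which bonds are new on the product side? C3 is now bonded to C8 and N1 to C6: C3-C8 and N1-C6 are the two new bonds.

Which bonds are gone? No connection between two atoms is lost. C3-N9 drops to a single bond, and the triple bond C8-C6 stands as a double bond in the product.

What does the product look like? `CS[C:6]1=[CH:8][CH2:3][N:9]2CCC(=O)[N:1]12` has two five-membered rings that share the nitrogen-nitrogen bond. The methylthio group and N1 sit together on C6, and C3 is a methylene carbon between C8 and N9. N1 and N9 carry no formal charge.

The energies are electronic, in the gas phase; by reaction energy is meant the difference between the separate, relaxed molecules of the two sides; one set of geometries, optimised at B3LYP-D3(BJ)/def2-SVP, serves both levels. From B3LYP-D3(BJ)/def2-SVP to B3LYP-D3(BJ)/def2-TZVP this step's reaction energy goes from -61.7 kcal/mol to -51.5 kcal/mol: the reaction energy shifts by +10.2 kcal/mol. Among the 448 steps counted for this class, the shift has its median at +9.2 kcal/mol; +8.2 kcal/mol to +10.2 kcal/mol holds eight of ten; this step, one of those counted, lies at the upper end of that span. On a further step of the class, add 9.2 kcal/mol to its reaction energy at B3LYP-D3(BJ)/def2-SVP to estimate the one at B3LYP-D3(BJ)/def2-TZVP, usually to within 1.0 kcal/mol (how far that span reaches from its median); such a margin covers the move from one level to the other and says nothing of the error left at the second. Applied to this step, the rule turns -61.7 kcal/mol into -52.5 kcal/mol (plus 9.2 kcal/mol), against -51.5 kcal/mol at B3LYP-D3(BJ)/def2-TZVP; the two values lie 1.0 kcal/mol apart, inside the margin; if the 9.2 kcal/mol is left out, the gap comes to 10.2 kcal/mol.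

How often such an estimate holds was counted on some computed cases of the class; for further cases it may hold less often.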